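Take the groups at the reacting atoms, as you can read them off `CC[N+:9](=[CH2:4])[O-:5].Fc1ccccc1[C:1]#[CH:8]>>CC[N:9]1[CH2:4][CH:8]=[C:1](c2ccccc2F)[O:5]1`. The step drawn here, read from left to right, is a 1,3-dipolar cycloaddition of a nitrone to an alkyne. Which molecule is which? The nitrone is `[CH2:4]=[N+:9]([O-:5])CC`: N9 carries an ethyl group, a double bond to the methylene carbon C4 and a single bond to O5, with a formal plus charge on N9 and a formal minus charge on O5. The alkyne is `[CH:8]#[C:1]c1ccccc1F`, a terminal one: C8 carries one hydrogen, and C1 carries a phenyl ring with a fluorine on the ring carbon next to the point of attachment. What stands on the right? One neutral molecule, `CC[N:9]1[CH2:4][CH:8]=[C:1](c2ccccc2F)[O:5]1`, whose ring has five atoms: N9, C4, C8, C1 and O5. Which bonds are new? You can count two. C4-C8 forms, joining the methylene carbon to the terminal alkyne carbon, and O5-C1 forms, joining the oxygen to the carbon that bears the fluorinated phenyl ring. And the multiple bonds of the left side? C4-N9 drops to a single bond, and C8-C1, a triple bond on the left, is a double bond on the right. The comparison is of electronic energies in the gas phase; reaction energies are differences between the separate, relaxed molecules of the two sides; the geometries come from B3LYP-D3(BJ)/def2-SVP and stay the same at both levels. This step's reaction energy is -49.5 kcal/mol at M06-2X/def2-TZVP and -51.5 kcal/mol at ωB97M-V/def2-TZVP; that is a shift of -2.0 kcal/mol. For this class (416 counted steps), the median shift is -2.8 kcal/mol and eight of ten fall between -3.7 kcal/mol and -1.9 kcal/mol; this step, one of those counted, lies inside that span. As to a further step of the class, the reaction energy at ωB97M-V/def2-TZVP is estimated as the one at M06-2X/def2-TZVP less 2.8 kcal/mol, usually to within 0.9 kcal/mol (how far that span reaches from its median); what the margin covers is the shift's spread among the counted steps, not the error of either level. This step by the rule: -49.5 kcal/mol less 2.8 kcal/mol comes to -52.3 kcal/mol, against -51.5 kcal/mol at ωB97M-V/def2-TZVP, 0.8 kcal/mol away, inside the margin.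

How often such an estimate holds was counted on some computed cases of the class; for further cases it may hold less often.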